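The bonds to be made stand in the reaction `C/[N+:8]([O-:5])=[CH:2]/c1ccc(Cl)cc1.C[C:6]#[C:1]C(F)F>>C[N:8]1[O:5][C:6](C)=[C:1](C(F)F)[C@H:2]1c1ccc(Cl)cc1`: C2-C1 forms between the carbon that carries the chlorophenyl ring and the alkyne carbon that carries the difluoromethyl group, and O5-C6 forms between the oxygen and the alkyne carbon that carries the methyl group. C2-N8 drops to a single bond. C1-C6, drawn triple on the left, is drawn double in the product. The two new bonds close a five-membered ring of N8, O5, C6, C1 and C2, and the formal charges on N8 and O5 are gone.

As drawn, from left to right, this step is a 1,3-dipolar cycloaddition of a nitrone to an alkyne.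

One set of structures serves throughout: the saddle point, where the reacting atoms form a ring of five atoms, and the minima on both sides were optimised at B3LYP-D3(BJ)/def2-SVP. Every other level in this discussion is a single point on those structures. How high does the saddle point stand above the complex of the two partners, how much energy does the step release, and how far do these numbers differ from one level to the next?

Here the level is B3LYP-D3(BJ)/def2-SVP in the gas phase, energies are told in electronic energy and a barrier is measured from the complex of the two partners, save where something else is named. The calculation finds a barrier of 17.8 kcal/mol at B3LYP-D3(BJ)/def2-SVP in the gas phase, in electronic energy, above the complex of the two partners. The step as a whole carries a -37.6 kcal/mol reaction energy at B3LYP-D3(BJ)/def2-SVP in the gas phase, in electronic energy, between the minima at the two ends of the path.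

The first single point is B3LYP/def2-SVP, on the basis set of the optimisation. Here the saddle point stands at a barrier of 20.0 kcal/mol at B3LYP/def2-SVP//B3LYP-D3(BJ)/def2-SVP in the gas phase, in electronic energy, above the complex of the two partners, and the whole step carries a -36.2 kcal/mol reaction energy at B3LYP/def2-SVP//B3LYP-D3(BJ)/def2-SVP in the gas phase, in electronic energy, between the minima at the two ends of the path. Set against B3LYP-D3(BJ)/def2-SVP, B3LYP/def2-SVP//B3LYP-D3(BJ)/def2-SVP raises the barrier, counted from the complex of the two partners, by 2.2 kcal/mol; both barriers are in electronic energy in the gas phase.

The other three levels share one basis set. What do the same structures give on that basis set? With PBE0-D3(BJ)/def2-TZVP the computed saddle point has a barrier of 17.9 kcal/mol at PBE0-D3(BJ)/def2-TZVP//B3LYP-D3(BJ)/def2-SVP in the gas phase, in electronic energy, above the complex of the two partners. For the whole step this level yields a -42.1 kcal/mol reaction energy at PBE0-D3(BJ)/def2-TZVP//B3LYP-D3(BJ)/def2-SVP in the gas phase, in electronic energy, between the minima at the two ends of the path. Set against B3LYP-D3(BJ)/def2-SVP, PBE0-D3(BJ)/def2-TZVP//B3LYP-D3(BJ)/def2-SVP moves the barrier, counted from the complex of the two partners, by 0.1 kcal/mol: the two values count as about the same; both barriers are in electronic energy in the gas phase.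

And the last two levels on those structures? The saddle point next shows a barrier of 21.1 kcal/mol at M06-2X/def2-TZVP//B3LYP-D3(BJ)/def2-SVP in the gas phase, in electronic energy, above the complex of the two partners, and the step carries a -39.6 kcal/mol reaction energy at M06-2X/def2-TZVP//B3LYP-D3(BJ)/def2-SVP in the gas phase, in electronic energy, between the minima at the two ends of the path. Set against B3LYP-D3(BJ)/def2-SVP, M06-2X/def2-TZVP//B3LYP-D3(BJ)/def2-SVP raises the barrier, counted from the complex of the two partners, by 3.3 kcal/mol; both barriers are in electronic energy in the gas phase. The final single point assigns the saddle point a barrier of 22.2 kcal/mol at ωB97X-D/def2-TZVP//B3LYP-D3(BJ)/def2-SVP in the gas phase, in electronic energy, above the complex of the two partners, and the step carries a -40.1 kcal/mol reaction energy at ωB97X-D/def2-TZVP//B3LYP-D3(BJ)/def2-SVP in the gas phase, in electronic energy, between the minima at the two ends of the path. Set against B3LYP-D3(BJ)/def2-SVP, ωB97X-D/def2-TZVP//B3LYP-D3(BJ)/def2-SVP raises the barrier, counted from the complex of the two partners, by 4.4 kcal/mol; both barriers are in electronic energy in the gas phase.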